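Start with the groups at the reacting atoms, as the drawing shows them: `C[Si](C)(C)C=[C:8]=[O:7].C[C:3](C)=[C:1]=O>>C[Si](C)(C)/C=[C:8]1\[O:7][C:1](=O)[C:3]1(C)C`. The left-hand molecule is trimethylsilylketene. Its central ketene carbon is C8, and O7 is the oxygen double-bonded to it. Next to C8 stands a carbon that carries one hydrogen and the trimethylsilyl group, so the silicon is attached to the neighbour of C8 and stands on neither reacting atom. The right-hand molecule is dimethylketene. Its central ketene carbon is C1, which carries an oxygen of its own, and its terminal carbon is C3, which bears two methyl groups. Both ketenes have their reacting atoms in the same kind of chain, two double bonds in a row, and each offers a different part of that chain to the other.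

The step drawn here, read from left to right, is a [2+2] cycloaddition of two ketenes to a 4-alkylidene beta-lactone (the diketene type).

Now go through the drawing atom by atom. Two bonds form. C3-C8 is a new carbon-carbon bond: the end of dimethylketene that bears the methyl groups joins the central carbon of the silylketene. C1-O7 is a new carbon-oxygen bond: the central carbon of dimethylketene joins the oxygen of the silylketene. C8-O7 drops to a single bond. C3-C1 drops to a single bond as well. From the silylketene, then, the carbon-oxygen double bond takes part, and from dimethylketene the carbon-carbon double bond.

The product has a four-membered ring of three carbons and one oxygen. Going round it, the atoms are C8, O7, C1 and C3, and then C8 again. C3 is now a quaternary carbon, bound to its two methyl groups, to C1 and to C8. C1 is the carbonyl carbon of the lactone, bound to O7 and C3, with its own oxygen double-bonded to it as before. O7 now links two carbons, C8 and C1. C8 is bound to O7 and C3 in the ring, and a double bond runs from it out of the ring to the carbon with the hydrogen and the silyl group. The trimethylsilyl group stays on that carbon throughout.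

How far a bond has come means the share that it has made of its change in Wiberg bond order between the path's two ends; energies are electronic, at B3LYP-D3(BJ)/def2-SVP, in the gas phase, counted from the complex of the two partners. The barrier comes to 25.3 kcal/mol, the reaction energy to -20.6 kcal/mol. The saddle point in numbers: C3-C8 1.70 Å (bond order 0.65) and C1-O7 2.37 Å (bond order 0.13). There the two forming bonds have come 40% of their way on the mean; in its class, 119 steps computed alike, the median is 33% and eight of ten lie between 26% and 44%: this step lies inside that span. Cut in two at their median reaction energy, -30.8 kcal/mol, these steps part so: the more downhill half has its saddle points at a median of 28%, the other half at 38%: in this class the bonds have come less far at the saddle points of the more downhill steps; this step is of the less downhill half. Beside two other classes computed alike, from the most downhill on, each with its median reaction energy and the median of how far the bonds have come at its saddle points: an intramolecular Diels-Alder reaction, 342 steps: -36.4 kcal/mol, 35%; this step's class, 119 steps: -30.8 kcal/mol, 33%; a 1,3-silyl shift of an allylsilane, 181 steps: +4.2 kcal/mol, 51%. In 94 of every 100 steps of this step's class the bond that stands in C3-C8's place is further along at the saddle point than the one in C1-O7's, in 0 the other way round; in 6 the two are level or no call can be made; in this step C3-C8 is the further along. Eight of ten or more of the steps of this step's class keep within 11 points of its median; allow for as much on a next step of the class; less far the more downhill that next step is.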